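In `COCC[CH2:1][C:9](C)(C)[S@:8](C)=[O:4]`, C9 bears two methyl groups and the sulfur atom S8, and S8 carries a methyl group and the oxygen O4. The neighbouring carbon C1 bears H1, a second hydrogen and a methoxyethyl chain. The step as drawn is `COCC[CH2:1][C:9](C)(C)[S@:8](C)=[O:4]>>COCC[CH:1]=[C:9](C)C.C[S:8][OH:4]`. As drawn, from left to right, this step is a sulfoxide syn elimination. Reading the two sides against each other, H1-O4 forms, while H1-C1 and C9-S8 break, C1-C9 rises to a double bond, and S8-O4 drops to a single bond. One product is the alkene `COCC[CH:1]=[C:9](C)C`; the other is `C[S:8][OH:4]`, in which S8 keeps its methyl group and O4 carries the former H1.

The forecaster reasoned that the fully substituted carbon C9 would hold S8 by a long, weak bond. It expected the two methyl groups on C9 to stabilise developing positive character and so ease the departure of sulfur. C9-S8 should then be stretched well beyond a normal single bond. The forecaster expected the transfer of H1 to O4 to lag, with the new bond only partly made. In bond-order terms, cleavage of C9-S8 should be clearly further advanced than formation of H1-O4. The forecaster reasoned that the need to break a carbon-hydrogen bond would keep the barrier up, and that the tertiary carbon C9 would bring it down.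

Now the geometry. The two breaking bonds start from H1-C1 at 1.10 Å at the reactant end of the path and C9-S8 at 1.91 Å. The calculation then locates a saddle with a single imaginary frequency of 894i cm-1 and 1.32 Å for H1-O4 and 1.30 Å for H1-C1 and 2.53 Å for C9-S8 at the transition state. For the forming bond, the forecast of 1.35 Å for H1-O4 came out 0.03 Å too long, which counts as a hit. The forecast of 2.45 Å for C9-S8 came out 0.08 Å too short, which counts as a hit.

How far has each bond come? Charges are IAO charges and bond orders are Wiberg bond orders in the IAO basis, at B3LYP-D3(BJ)/def2-SVP. The three bonds in question carry a bond order of 0.38 for H1-O4 at the transition state, a bond order of 0.50 for H1-C1 and a bond order of 0.34 for C9-S8, and C1-C9 shows a bond order of 1.32 for C1-C9. H1-O4 stands at 49% of its change in bond order, and H1-C1 stands at 47% of its change in bond order. H1-O4 and H1-C1 are about equally far along at the transition state. C9-S8 stands at 58% of its change in bond order at the transition state. On the comparison of the breaking carbon-sulfur bond with the forming bond, the blind forecast that C9-S8 would be further along than H1-O4 at the transition state has the numbers leaning in its favour: they put C9-S8 ahead, though not by enough on every measure for a firm call.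

What moves in the imaginary mode? H1-O4 makes up 54% of the stretching of the three forming and breaking bonds in the imaginary mode, and H1-C1 makes up 45% of the stretching of the three forming and breaking bonds in the imaginary mode. C9-S8 makes up 1% of the stretching of the three forming and breaking bonds in the imaginary mode. And what happens to the charges on the sulfinyl group? S8 goes from a charge of 0.99 e on S8 at the reactant end of the path to a charge of 0.57 e on S8 at the transition state. O4 moves from a charge of -0.88 e on O4 at the reactant end of the path to a charge of -0.71 e on O4 at the transition state. Where does the structure lie between reactant and product? The saddle point is central, and the path runs in one stage.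

What remains is the height of the step. The setting, unless another is named: enthalpy, PBE0-D3(BJ)/def2-TZVP//B3LYP-D3(BJ)/def2-SVP, the gas phase, with a barrier measured from the minimum at the reactant end of the path. The calculation arrives at a barrier that comes to 27.5 kcal/mol above the minimum at the reactant end of the path, in enthalpy at PBE0-D3(BJ)/def2-TZVP//B3LYP-D3(BJ)/def2-SVP in the gas phase. The blind forecast of 26.0 kcal/mol for the barrier in enthalpy above the minimum at the reactant end of the path at PBE0-D3(BJ)/def2-TZVP//B3LYP-D3(BJ)/def2-SVP in the gas phase came out 1.5 kcal/mol too low, which counts as a hit. The step ends with a reaction energy that comes to 9.8 kcal/mol between the minima at the two ends of the path, in enthalpy at PBE0-D3(BJ)/def2-TZVP//B3LYP-D3(BJ)/def2-SVP in the gas phase.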